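`COC[N:7]=[N+:2]=[N-:8].C[C:3]#[C:1]Br`

Start with the bonds, because you can read them straight off the drawings. N7-C1 forms, and N8-C3 forms. That is the whole list of new bonds. Nothing is marked as breaking outright.

Who brings what? The azide `COC[N:7]=[N+:2]=[N-:8]` carries a methoxymethyl group on N7, with N2 in the middle of the chain and N8 at the open end. The alkyne `C[C:3]#[C:1]Br` has bromine on C1 and a methyl group on C3. Join the two ends of the azide to the two alkyne carbons and you arrive at `COC[n:7]1[n:2][n:8][c:3](C)[c:1]1Br`, where the bromine-bearing carbon stands next to the substituted nitrogen. At the saddle point the reacting atoms form a ring of five atoms: N7, N2, N8, C3 and C1.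

Where do the structures come from? The saddle point and the minima on both sides were optimised at B3LYP-D3(BJ)/def2-SVP, and each of the other levels is a single point on those geometries.

Now the questions you want to carry with you. How high is the barrier at the geometry's own level? What does each of the other levels give for the same saddle point? And by how much does each differ from the starting value?

You need a convention before any energy appears: unless something else is named, an energy here is an electronic energy at B3LYP-D3(BJ)/def2-SVP in the gas phase, and a barrier is counted from the separated molecules. With that settled, the climb to the saddle point is a 14.3 kcal/mol barrier in electronic energy above the separated molecules at B3LYP-D3(BJ)/def2-SVP in the gas phase.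

Take the other levels one name at a time. For the next one the calculation finds a 17.9 kcal/mol barrier in electronic energy above the separated molecules at M06-2X/6-31G(d)//B3LYP-D3(BJ)/def2-SVP in the gas phase. Then comes a 17.9 kcal/mol barrier in electronic energy above the separated molecules at PBE0-D3(BJ)/def2-TZVP//B3LYP-D3(BJ)/def2-SVP in the gas phase. The fourth entry is a 19.9 kcal/mol barrier in electronic energy above the separated molecules at ωB97M-V/def2-TZVP//B3LYP-D3(BJ)/def2-SVP in the gas phase. To close the series you have a 22.6 kcal/mol barrier in electronic energy above the separated molecules at ωB97X-D/def2-TZVP//B3LYP-D3(BJ)/def2-SVP in the gas phase.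

What about the shifts against the geometry's own level? Keep the same order of names. Set against B3LYP-D3(BJ)/def2-SVP, M06-2X/6-31G(d)//B3LYP-D3(BJ)/def2-SVP raises the barrier, counted from the separated molecules, by 3.7 kcal/mol, both in electronic energy in the gas phase. Set against B3LYP-D3(BJ)/def2-SVP, PBE0-D3(BJ)/def2-TZVP//B3LYP-D3(BJ)/def2-SVP raises the barrier, counted from the separated molecules, by 3.7 kcal/mol, both in electronic energy in the gas phase. Set against B3LYP-D3(BJ)/def2-SVP, ωB97M-V/def2-TZVP//B3LYP-D3(BJ)/def2-SVP raises the barrier, counted from the separated molecules, by 5.7 kcal/mol, both in electronic energy in the gas phase. Set against B3LYP-D3(BJ)/def2-SVP, ωB97X-D/def2-TZVP//B3LYP-D3(BJ)/def2-SVP raises the barrier, counted from the separated molecules, by 8.3 kcal/mol, both in electronic energy in the gas phase.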